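The bonds that have to be made and broken are read from the labelled atoms of the reaction as drawn: `N#CC[N:1]1[CH2:4][CH2:2][C:3]1=O>>N#CC[N:1]=[C:3]=O.[CH2:4]=[CH2:2]`. The step drawn here, read from left to right, is a [2+2] cycloreversion of a beta-lactam to an alkene and an isocyanate. The reactant side holds one molecule, `N#CC[N:1]1[CH2:4][CH2:2][C:3]1=O`, a four-membered ring running from N1 through C4, C2 and C3 back to N1. At N1 the ring carries a cyanomethyl group, C3 carries the carbonyl oxygen, and C2 and C4 are methylene carbons. Two ring bonds are gone on the product side: C2-C3 breaks, and C4-N1 breaks. C2-C4 rises to a double bond between the two methylene carbons, and N1-C3 rises to a double bond between the ring nitrogen and the carbonyl carbon. The product side holds two molecules. C2 and C4 make up ethene, `C=C`. N1 and C3 are the nitrogen and the carbon of the isocyanate group in cyanomethyl isocyanate, `N#CCN=C=O`. A reaction energy here is the product side's energy less the reactant side's, taken between the separate, relaxed molecules of the two sides; throughout this class one molecule becomes two; energies, geometries and harmonic frequencies alike come from B3LYP-D3(BJ)/def2-SVP, gas phase; each species counts as an ideal gas at 1 atm, 298.15 K. The electronic reaction energy of this step, 22.1 kcal/mol, becomes 5.6 kcal/mol in free energy: the correction amounts to -16.5 kcal/mol. One molecule ends as two, so vibration has turned into free motion: the entropy term alone comes to -13.6 kcal/mol; beside the entropy term stands -2.9 kcal/mol of zero-point energy and thermal enthalpy. Class aside, over 8,144 computed steps in which one molecule becomes two, none larger than 24 non-hydrogen atoms, around a median of -15.1 kcal/mol, four in five of the corrections lie from -17.1 kcal/mol to -13.3 kcal/mol; for a step whose class is not counted, that gives: electronic reaction energy less 15.1 kcal/mol, margin 2.0 kcal/mol. That margin comes from the steps counted, most of which lose a small molecule, and does not hold for every class: many steps that split a molecule take off about 18 kcal/mol. The 46 steps counted for this class have their median correction at -16.8 kcal/mol, and four in five of the corrections lie between -17.9 kcal/mol and -16.2 kcal/mol; the step told here stands inside that range. The finer rule puts the reaction energy in free energy of a further step of the class at its electronic reaction energy less 16.8 kcal/mol, margin 1.1 kcal/mol, that range's farthest reach from its median; the margins told here describe the correction's spread, not the reaction energy's accuracy. Worked on this step, the rule by the count of molecules gives 7.0 kcal/mol; computed: 5.6 kcal/mol; 1.4 kcal/mol apart, inside the count's margin of 2.0 kcal/mol. The class's rule on this step: 22.1 kcal/mol less 16.8 kcal/mol gives 5.3 kcal/mol, 0.3 kcal/mol from the computed 5.6 kcal/mol, inside the class's margin of 1.1 kcal/mol; here the class's rule comes nearer.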